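`C[C:4](C)=[N+:3]=[N-:8].c1cc(C[C:2]#[CH:9])co1`

Two methyl groups sit on C4, the diazo carbon, and a methylene group bearing a furan ring sits on C2, the inner alkyne carbon, in the reaction `C[C:4](C)=[N+:3]=[N-:8].c1cc(C[C:2]#[CH:9])co1>>C[C:4]1(C)[N:3]=[N:8][C:2](Cc2ccoc2)=[CH:9]1`. The step drawn here, read from left to right, is a 1,3-dipolar cycloaddition of a diazo compound to an alkyne. Two molecules stand on the left side. The first, `C[C:4](C)=[N+:3]=[N-:8]`, is a diazo compound: C4 is double-bonded to N3, and N3 is double-bonded to the terminal nitrogen N8, with a formal positive charge on N3 and a formal negative charge on N8. The second, `[CH:9]#[C:2]Cc1ccoc1`, is a terminal alkyne: C2 and C9 share a triple bond, C9 carries a hydrogen, and the methylene group links C2 to the ring carbon beta to the furan oxygen. One molecule stands on the right side, `C[C:4]1(C)[CH:9]=[C:2](Cc2ccoc2)[N:8]=[N:3]1`. Two bonds form: the new bond C4-C9 joins the diazo carbon to the alkyne carbon bearing the hydrogen, and the new bond N8-C2 joins the terminal nitrogen to the alkyne carbon bearing the methylene group. C4-N3 drops to a single bond, and C9-C2 drops to a double bond. No bond between two atoms is gone altogether. The product carries no formal charges, and its new ring has five atoms: C4, N3, N8, C2 and C9. For both reaction energies the reactant side's energy is taken off the product side's: a difference between the separate, relaxed molecules of the two sides; throughout this class two molecules become one; geometries, harmonic frequencies and energies are all computed at B3LYP-D3(BJ)/def2-SVP in the gas phase; free energies are for ideal gases at 298.15 K, each species at 1 atm. For this step the calculation gives a reaction energy of -58.1 kcal/mol in electronic energy and of -39.6 kcal/mol in free energy: its correction is +18.5 kcal/mol. The entropy term alone comes to +15.2 kcal/mol: the product is one molecule where two moved and turned freely, and that motion is now vibration; zero-point energy and thermal enthalpy make up the other +3.3 kcal/mol of the correction. Taking every class together, over 22,021 computed steps in which two molecules become one, none larger than 28 non-hydrogen atoms, the corrections centre on a median of +18.1 kcal/mol, with four in five between +16.1 kcal/mol and +19.7 kcal/mol; where no class is known, add 18.1 kcal/mol to the electronic reaction energy and keep a margin of 2.0 kcal/mol. The margin is too narrow for some kinds of joining, though, whose correction is only about 15 kcal/mol. In this class by itself 479 steps are counted: a median correction of +17.6 kcal/mol, with four in five from +15.8 kcal/mol to +19.3 kcal/mol; this step's own correction lies inside that range. On a further step of the class the estimate of the reaction energy in free energy is its electronic reaction energy plus 17.6 kcal/mol, give or take 1.8 kcal/mol, that range's farthest reach from its median; what the margin covers is the correction's spread, not the error of a reaction energy. On this step, by the count of molecules alone, -58.1 kcal/mol plus 18.1 kcal/mol gives -40.0 kcal/mol, 0.4 kcal/mol from the computed -39.6 kcal/mol: inside the count's margin of 2.0 kcal/mol. The class's rule yields -58.1 kcal/mol plus 17.6 kcal/mol, that is -40.5 kcal/mol, and leaves 0.9 kcal/mol to the computed -39.6 kcal/mol: inside the class's margin of 1.8 kcal/mol; here the coarser rule comes nearer.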